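In `CCC[N:7](C)C` the nitrogen N7 bears two methyl groups and a propyl chain, and in `C=C[CH2:8][F:5]` the methylene carbon C8 bears F5 and stands next to a carbon-carbon double bond. The reaction as drawn is `CCC[N:7](C)C.C=C[CH2:8][F:5]>>C=C[CH2:8][N+:7](C)(C)CCC.[F-:5]`. N7-C8 forms and C8-F5 breaks. C8 is the one carbon at which both changes meet, and the carbon-carbon double bond stays as drawn on both sides. Both partners are neutral as drawn, whereas N7 carries a formal positive charge in `C=CC[N+](C)(C)CCC` and F5 stands as the anion `[F-]`. As drawn, from left to right, this step is a Menshutkin reaction (an amine with an alkyl halide).

The forecaster pictured an attack of the lone pair of N7 on C8, with F5 departing. The double bond next to C8 should lower the barrier compared with a saturated primary substrate. The forecaster judged fluorine to be a very poor leaving group. It reasoned that the strong carbon-fluorine bond would outweigh the help of the double bond. The forecaster concluded that the barrier would be governed by this reluctant leaving group. The same reluctance should make the transition state late and product-like. It expected N7-C8 to be largely built before C8-F5 truly broke. The forecaster inferred a path through a single transition state in one continuous stage with no intermediate.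

For the path itself, energies are given in electronic energy at B3LYP-D3(BJ)/ma-def2-SVP (with p functions on hydrogen) in a conductor-like polarizable continuum model of acetonitrile, unless something else is named, and a barrier is counted from the complex of the two partners; the geometries were optimised in that medium too. Bond orders are Wiberg bond orders in the IAO basis.

Where in the stretch of changing bonds does the transition state stand? The transition state comes at 45% of the stretch of the path in which the bonds change. Around C8, at 45% of the stretch of the path in which the bonds change the electronic energy at B3LYP-D3(BJ)/ma-def2-SVP (with p functions on hydrogen) in a conductor-like polarizable continuum model of acetonitrile is 15.6 kcal/mol above the complex of the two partners, with N7-C8 at 2.19 Å (bond order 0.34), C8-F5 at 1.94 Å (0.34). The blind forecast that the transition state would be late does not hold: judged by how far the bond changes have come, the transition state is central.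

How high is that climb? The calculation finds a 15.6 kcal/mol barrier in electronic energy above the complex of the two partners at B3LYP-D3(BJ)/ma-def2-SVP (with p functions on hydrogen) in a conductor-like polarizable continuum model of acetonitrile. Beside it stands a 23.7 kcal/mol barrier in electronic energy above the complex of the two partners at ωB97M-V/def2-TZVP//B3LYP-D3(BJ)/ma-def2-SVP (with p functions on hydrogen) in a conductor-like polarizable continuum model of acetonitrile. The blind forecast of 31.0 kcal/mol for the barrier in electronic energy above the complex of the two partners at B3LYP-D3(BJ)/ma-def2-SVP (with p functions on hydrogen) in a conductor-like polarizable continuum model of acetonitrile lies 15.4 kcal/mol over the calculated value.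

As for the sequence of the two bonds, the blind forecast that N7-C8 would change before C8-F5 along the path has the numbers leaning against it: the bond orders at the transition state put the breaking of C8-F5 ahead, though the lead is not large enough on every measure for a firm call. Regarding the form of the path, the forecast that the path would run in one stage holds: the path has a single stage.

Once more at C8, at 97% of the stretch of the path in which the bonds change the electronic energy at B3LYP-D3(BJ)/ma-def2-SVP (with p functions on hydrogen) in a conductor-like polarizable continuum model of acetonitrile is 0.2 kcal/mol above the complex of the two partners, with N7-C8 at 1.67 Å (bond order 0.81), C8-F5 at 2.44 Å (0.04). At 97% of that stretch the path is not yet at its end: the energy there lies 11.5 kcal/mol above the minimum at the product end of the path. The calculation gives a -11.3 kcal/mol reaction energy in electronic energy between the minima at the two ends of the path at B3LYP-D3(BJ)/ma-def2-SVP (with p functions on hydrogen) in a conductor-like polarizable continuum model of acetonitrile.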